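Which bonds have to be made and broken in `C/[N:5]=[C:9](\c1ccc(Br)cc1)[O:7][c:8]1ccccc1>>C[N:5]([C:9](c1ccc(Br)cc1)=[O:7])[c:8]1ccccc1`? One forms and one breaks: C8-N5 forms and C8-O7 breaks. As drawn, from left to right, this step is a Chapman rearrangement.

What are you looking at on the left? It is one neutral molecule, an imidate, built on the chain C8, O7, C9, N5. Start in the middle of that chain, at C9. This carbon is joined to N5 by a double bond and to O7 by a single bond, and its third partner is a phenyl ring with a bromine opposite the point of attachment. What sits on N5? A methyl group, and nothing else beyond C9. And on O7? An unsubstituted phenyl ring, attached through C8. That ring carbon has O7 and two ring carbons as its neighbours, and no substituent stands anywhere on that ring.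

Which other bonds change? There are two further ones, each between atoms that are already joined on the left. O7-C9 rises to a double bond, and C9-N5 drops to a single bond. What stays as it is? The bromophenyl ring remains on C9 and the methyl group remains on N5. Does anything join or leave? Nothing does: both sides of the arrow hold the same atoms, and neither side carries a formal charge.

What is new on the right? The product is a tertiary amide: N5 now bears the methyl group, the phenyl ring through C8, and C9, while O7 is a carbonyl oxygen with C9 as its sole neighbour.

Counted from the reactant at its lowest located minimum; in this class one molecule passes through the saddle point; all at B3LYP-D3(BJ)/def2-SVP, geometries and harmonic frequencies too, as an ideal gas at 298.15 K and 1 atm. Added here are the changes in zero-point energy and thermal enthalpy and the entropy term, which is minus the temperature times the change in entropy. 39.7 kcal/mol in electronic energy, 39.1 kcal/mol in free energy: a correction of -0.6 kcal/mol. In the 127 reactions counted for this class the median correction is -1.0 kcal/mol, four in five from -1.7 kcal/mol to -0.5 kcal/mol; here it lies inside that range. What to try on a further reaction of the class: take off 1.0 kcal/mol, allow a margin of 0.7 kcal/mol; at least four cases in five stayed inside that. What the median correction gives here, 38.7 kcal/mol, misses the computed 39.1 kcal/mol by 0.4 kcal/mol: inside the margin.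

How often such an estimate holds was counted on some computed cases of the class; for further cases it may hold less often.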